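Start with the drawing: `[H]/N=[CH:2]/[C:7](C)(N)[CH:3](C)[OH:6]>>[H]/N=[CH:2]/[CH:3](C)[C:7](C)(N)[OH:6]`. C7 carries a methyl group, an amino group and the imine carbon C2. Its neighbour C3 carries a methyl group, one hydrogen and the hydroxyl oxygen O6. C7 and C3 stay bonded to each other on both sides of the arrow, and the imine keeps its carbon-nitrogen double bond. What moves is the pair of groups on them: C2 ends up on C3, and O6 ends up on C7. So C3-C2 and C7-O6 form, C7-C2 and C3-O6 break, and the reacting atoms C2, C7, C3 and O6 form a ring of four atoms at the transition state.

From these structures the forecaster reasoned that the amino group on C7 would ease the loss of C2 from C7. C7 should then take on iminium-like character and should invite O6 to start bonding to it. The forecaster expected C7-C2 to change before C3-O6. C3 would then become electron-poor enough for C2 to close onto it. The forecaster concluded that the path would run in two stages through a single transition state. It thought that a product with oxygen and nitrogen on one carbon would be a mild gain, and it expected a central transition state. The forecaster judged a four-centre exchange of two sigma bonds to be costly, and it expected the barrier to show that cost.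

Now to the path. Unless something else is named, an energy here is an electronic energy at B3LYP-D3(BJ)/def2-SVP in the gas phase, and a barrier is counted from the minimum at the reactant end of the path. The bond orders are of Wiberg's kind, in the IAO basis. The atoms to watch are C2, C7, C3 and O6: 2% into the stretch of the path in which the bonds change, the electronic energy at B3LYP-D3(BJ)/def2-SVP in the gas phase stands at 30.3 kcal/mol above the minimum at the reactant end of the path; C3-C2 is 2.47 Å long (bond order 0.02), C7-O6 is 2.45 Å long (0.03), C7-C2 is 1.86 Å long (0.78), C3-O6 is 1.47 Å long (0.93).

Where does the transition state lie? The transition state comes at 45% of the stretch of the path in which the bonds change. Around C7 and C3, 45% into the stretch of the path in which the bonds change, the electronic energy at B3LYP-D3(BJ)/def2-SVP in the gas phase stands at 90.5 kcal/mol above the minimum at the reactant end of the path; C3-C2 is 2.05 Å long (bond order 0.40), C7-O6 is 2.31 Å long (0.12), C7-C2 is 2.28 Å long (0.19), C3-O6 is 2.01 Å long (0.32). The blind forecast that the transition state would be central holds: the four forming and breaking bonds have made 50% of their change in bond order at the transition state, on average: by that measure (under 40% early, over 60% late) it is central; where it lies on the way, in per cent of the stretch, is another measure.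

How high is that pass? The calculation gives a barrier of 92.4 kcal/mol in electronic energy above the minimum at the reactant end of the path at ωB97M-V/def2-TZVP//B3LYP-D3(BJ)/def2-SVP in the gas phase. Beside it stands a barrier of 90.5 kcal/mol in electronic energy above the minimum at the reactant end of the path at B3LYP-D3(BJ)/def2-SVP in the gas phase. The blind forecast of 45.0 kcal/mol for the barrier in electronic energy above the minimum at the reactant end of the path at B3LYP-D3(BJ)/def2-SVP in the gas phase was 45.5 kcal/mol too low.

In what sequence do the four bonds change? Along the path C7-C2 changes before C7-O6, and along the path C3-O6 changes before C7-O6. On the two breaking bonds, the blind forecast that C7-C2 would change before C3-O6 along the path has the numbers leaning in its favour: they put C7-C2 ahead, though not by enough on every measure for a firm call. The forecast that the path would run in two stages does not hold: along the path the bonds change in one stage.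

Now C3-C2 and C7-O6 are the bonds to look at: 76% into the stretch of the path in which the bonds change, the electronic energy at B3LYP-D3(BJ)/def2-SVP in the gas phase stands at 48.6 kcal/mol above the minimum at the reactant end of the path; C3-C2 is 1.60 Å long (bond order 0.93), C7-O6 is 2.10 Å long (0.54), C7-C2 is 2.40 Å long (0.02), C3-O6 is 2.37 Å long (0.02). The point at 76% of that stretch is not the path's end: its energy stands 54.3 kcal/mol above the minimum at the product end of the path. The step has a reaction energy of -5.7 kcal/mol in electronic energy between the minima at the two ends of the path at B3LYP-D3(BJ)/def2-SVP in the gas phase.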